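Let us put the step on the board and read it slowly: `COC(OC)[S@@:8](=[O:4])[S:7][CH:3]1CCCC1>>COC(OC)[S:8][OH:4].C1CC[C:3](=[S:7])C1`. The forecaster pictured the sulfinyl oxygen O4 reaching back for H3, with five atoms engaged in a ring: S8, O4, H3, C3 and S7. We can check the connections as drawn. S8 carries O4 and the carbon with the two methoxy groups, and S8 is bonded to S7. S7 is bonded to C3, a carbon of the cyclopentane ring, and C3 bears H3. Across the arrow, H3-O4 forms, H3-C3 breaks and S7-S8 breaks. C3-S7 rises to a double bond, and S8-O4 drops to a single bond. As drawn, from left to right, this step is a syn elimination of a thiosulfinate over five centres, giving a thiocarbonyl compound and a sulfenic acid.

Now the questions the forecaster asked of these structures. The forecaster judged the sulfur-sulfur bond to be much weaker than the carbon-sulfur bond of ordinary sulfoxide eliminations. That should put this barrier well below theirs, and the forecaster guessed a figure on that ground. The forecaster pictured H3 in mid-flight between C3 and O4 and guessed its distance to O4 from that picture. The forecaster reasoned that a long and soft S7-S8 bond could stretch considerably at small cost, and it guessed a length for that bond on the same ground. The forecaster concluded that a partly moved hydrogen and a partly cleaved sulfur-sulfur bond should place the transition state in the middle of the path.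

Now we turn to the calculation. Here the level is ωB97M-V/def2-TZVP//B3LYP-D3(BJ)/def2-SVP in the gas phase, energies are told in electronic energy and a barrier is measured from the reactant at its lowest located minimum, save where something else is named. How high is the climb? The calculation arrives at a barrier of 26.9 kcal/mol at ωB97M-V/def2-TZVP//B3LYP-D3(BJ)/def2-SVP in the gas phase, in electronic energy, above the reactant at its lowest located minimum. The blind forecast of 28.0 kcal/mol for the barrier in electronic energy above the reactant at its lowest located minimum at ωB97M-V/def2-TZVP//B3LYP-D3(BJ)/def2-SVP in the gas phase came out 1.1 kcal/mol too high, which counts as a hit. Beside it on the board we write an 11.9 kcal/mol reaction energy at ωB97M-V/def2-TZVP//B3LYP-D3(BJ)/def2-SVP in the gas phase, in electronic energy, between the separate, relaxed molecules of the two sides.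

Where does the hydrogen stand at the saddle point? On the carbon side we read H3-C3 at 1.10 Å at the reactant end of the path, and then H3-C3 at 1.33 Å at the transition state. On the oxygen side, the optimised structure has H3-O4 at 1.25 Å, and the path ends with H3-O4 at 0.98 Å at the product end of the path. Turning to the hydrogen's distance to oxygen at the saddle point, the blind forecast of 1.25 Å for H3-O4 at the transition state came out exactly right, which counts as a hit.

Next we look at the sulfur pair. The path opens with S7-S8 at 2.21 Å at the reactant end of the path, and the saddle point has S7-S8 at 2.60 Å at the transition state. The forecast of 2.65 Å for S7-S8 came out 0.05 Å too long, which counts as a hit.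

How far has each bond travelled? We need a scale for that: the bond orders are of Wiberg's kind, in the IAO basis and the charges are IAO charges, at B3LYP-D3(BJ)/def2-SVP. For the transferring hydrogen we write down an H3-O4 bond order of 0.43 at the transition state and an H3-C3 bond order of 0.45. The sulfur pair shows an S7-S8 bond order of 0.40. The two remaining bonds on our ring show a C3-S7 bond order of 1.34 and an S8-O4 bond order of 1.11. The charges on the oxygen give a charge of -0.79 e on O4 at the reactant end of the path beside a charge of -0.64 e on O4 at the transition state. Its sulfur partner gives a charge of 0.89 e on S8 at the reactant end of the path beside a charge of 0.61 e on S8 at the transition state.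

What does the motion look like along the way? The path runs in one stage. Along the path H3-C3 and H3-O4 change together, and along the path H3-C3 and S7-S8 change together. At the transition state, H3-C3 and H3-O4 are about equally far along. We can put percentages on the board as well: H3-O4 stands at 50% of its change in bond order at the transition state, and H3-C3 stands at 51% of its change in bond order. S7-S8 stands at 48% of its change in bond order. On average the three forming and breaking bonds stand at 49% of their change in bond order, and the calculation adds a synchronicity of 0.98 at the transition state. The blind forecast that the transition state would be central holds: the transition state is central.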